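The labelled reaction `Cc1ccc(-[c:7]2[n:8][s:9][c:6](=O)[o:1]2)s1>>Cc1ccc([C:7]#[N+:8][S-:9])s1.O=[C:6]=[O:1]` places a thiophene ring on C7, joined through one of the two ring carbons bonded to the thiophene sulfur; the other such carbon carries a methyl group. The reactant `Cc1ccc(-[c:7]2[n:8][s:9][c:6](=O)[o:1]2)s1` holds a second ring, a five-membered one made up of C7, N8, S9, C6 and O1. In that ring C7 bears the thiophene ring and has N8 and O1 as its other neighbours. C6 bears a carbonyl oxygen outside the ring and has O1 and S9 as its other neighbours. N8 and S9 are bonded to each other and carry no substituent, and O1 carries none either. Hydrogen stands on none of these five atoms.

As drawn, from left to right, this step is a loss of carbon dioxide from a 1,3,4-oxathiazol-2-one to a nitrile sulfide.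

Two bonds break in this step, C7-O1 and S9-C6, and both belong to the ring. As drawn, no bond forms between atoms that were unbonded in the reactant. Cutting the ring at these two places divides it into two fragments. One fragment holds C6, O1 and the carbonyl oxygen, and it leaves as `O=[C:6]=[O:1]`, carbon dioxide. C6 keeps both oxygens as its neighbours, and C6-O1 rises to a double bond. The other fragment holds C7, N8 and S9 in an open chain, with N8 in the middle: this is the nitrile sulfide `Cc1ccc([C:7]#[N+:8][S-:9])s1`. Here C7-N8 is drawn as a triple bond. N8 carries a positive formal charge and S9 a negative one, and the molecule as a whole is neutral. S9 now has N8 as its one neighbour. C7 has N8 and the thiophene carbon as its two neighbours. The thiophene ring and its methyl group stand in the product just as they stand in the reactant, with the ring still on C7. The reactant is one uncharged molecule, and the products are two uncharged molecules.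

How far a bond has come means the share that it has made of its change in Wiberg bond order between the path's two ends; energies are electronic, at B3LYP-D3(BJ)/def2-SVP, in the gas phase, counted from the minimum at the reactant end of the path. This step's barrier is 33.6 kcal/mol and its reaction energy +7.8 kcal/mol. At the saddle point C7-O1 measures 2.05 Å (bond order 0.27) and S9-C6 measures 2.19 Å (bond order 0.53). On the mean the two breaking bonds have come 62% of their way at the saddle point; the 237 steps of its class computed alike show a median of 62%, eight of ten between 61% and 63%: this step lies at that median. These steps split at their median reaction energy, +8.3 kcal/mol: the less uphill half has its saddle points at a median of 62%, the other half at 62%: within a point of each other: in this class the two halves do not part; this step is of the less uphill half. Three classes computed alike, in the order of their median reaction energies, each with that median and with the median of how far the bonds have come at its saddle points: 207 steps of the kind a 1,3-dipolar cycloaddition of a nitrile ylide to an alkyne: -86.8 kcal/mol, 19%; 101 steps of the kind a ring closure of an N-acyl nitrile imine to a 1,3,4-oxadiazole: -31.7 kcal/mol, 16%; this step's own class, 237 steps: +8.3 kcal/mol, 62%. In 100 of every 100 steps of this step's class the bond that stands in C7-O1's place is further along at the saddle point than the one in S9-C6's, in 0 the other way round; in 0 the two are level or no call can be made; in this step C7-O1 is the further along. In this step's class the bonds have come within one point of the class's median in eight of ten or more of the steps: so much to allow for on a next step of the class. On the same geometries the more reliable ωB97M-V/def2-TZVP gives this step a barrier of 41.6 kcal/mol and a reaction energy of +17.7 kcal/mol. At ωB97M-V/def2-TZVP the median reaction energy for this step's class would be about +17 kcal/mol in place of +8.3 kcal/mol. At ωB97M-V/def2-TZVP the median reaction energy for the ring closure of an N-acyl nitrile imine to a 1,3,4-oxadiazole would be about -41 kcal/mol in place of -31.7 kcal/mol.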